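`COc1cc2c(c(C)c1OC)CC[C:4](=[O:6])[C@@H]2C.[MnH:1]<-1<-2(<-[C-]#[O+])(<-[NH:5](CC[P:2]1(C(C)C)C(C)C)CC[P:7]2(C(C)C)C(C)C)<-[C-]#[O+]`

The tetralone you asked about holds its ketone at C4, with O6 on that carbon, in the non-aromatic six-membered ring fused to the benzene ring. Beside C4 that ring carries a carbon with a methyl group, and the benzene ring carries methoxy groups and a methyl group of its own. The drawing gives C4 and O6 no bond to manganese, and your question was how this carbon picks up a hydrogen from the metal. Here is the step, a manganese hydride meeting the tetralone: `COc1cc2c(c(C)c1OC)CC[C:4](=[O:6])[C@@H]2C.[MnH:1]<-1<-2(<-[C-]#[O+])(<-[NH:5](CC[P:2]1(C(C)C)C(C)C)CC[P:7]2(C(C)C)C(C)C)<-[C-]#[O+]>>COc1cc2c(c(C)c1OC)CC[C@H:4]([O-:6])[C@@H]2C.[Mn+:1]<-1<-2(<-[P:7](C(C)C)(CC[NH:5]2CC[P:2]1(C(C)C)C(C)C)C(C)C)(<-[C-]#[O+])<-[C-]#[O+]`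

The change drawn is a hydride transfer from manganese to a carbonyl carbon, which gives an ion pair. The two molecules lie together as a single complex at the start. The neural network potential OrbMol v2 provided structures and energies.

Now read the metal. The ligands of Mn1 at the start include two carbon monoxide ligands and an amine pincer with two diisopropylphosphino arms. H1 sits on Mn1 as the hydride, H5 sits on N5, the amine nitrogen of the pincer, and P2 and P7 are the phosphorus atoms of the arms. By the drawing, C4-H1 forms while Mn1-H1 breaks. In the end form, O6 carries the negative charge and Mn1 the positive one.

The drawing still leaves questions open. Does H1 part from the metal entirely once it reaches C4? The drawing omits it, but at the end H1 is still held by Mn1 as well. And what becomes of H5 on N5 as O6 takes on its charge? H5 stays on N5, and at the end it holds O6 in an ion pair, and its own move was not followed.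

Now the shape. No bond lengths are given for the start and the end, as too few were checked. That leaves the saddle point, and we begin with the moving hydrogen. C4-H1 is 1.67 Å at the saddle, and Mn1-H1 is 1.76 Å at the transition state. The contact between the ketone and the amine comes next. At the saddle point O6···H5 is 1.82 Å, and N5-H5 comes to 1.03 Å at the saddle point. The carbonyl group and the angle at the hydrogen follow. O6-C4 stands at 1.25 Å at the saddle, and the angle Mn1-H1-C4 measures 142° at the saddle point. The pincer holds the metal through its nitrogen and phosphorus atoms. Mn1-N5 stands at 2.14 Å at the transition state, and Mn1-P7 is 2.32 Å at the transition state. At the transition state Mn1-P2 comes to 2.27 Å.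

OrbMol v2 aims to copy ωB97M-V/def2-TZVPD, and a small network trained at this level on like steps corrected its electronic energies. What spin state do these points carry? The complex was computed as a singlet at all three points. The measure is gas-phase electronic energy, from the first minimum. To reach the saddle point the complex climbs a 10.1 kcal/mol barrier. A single conformer and arrangement of the partners was followed, and a lower one may exist. Counted from the start, the final form is 4.6 kcal/mol higher, and from there the path has a return barrier of 5.5 kcal/mol. The electronic energies contain no zero-point energy, while a hydrogen moves in this step. This is one step of the cycle, from a complex taken as already formed.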